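The bonds to be made and broken can be read from `Clc1ccc([C:5]#[CH:1])cc1.C[B:2](Cl)[Cl:6]>>C[B:2](Cl)/[C:5](c1ccc(Cl)cc1)=[CH:1]\[Cl:6]`. C5-B2 forms, C1-Cl6 forms, and B2-Cl6 breaks. Cl6 moves from boron to the terminal carbon C1, which keeps its hydrogen. B2 keeps its methyl group and its second chlorine and takes up C5, the alkyne carbon that bears the chlorinated benzene ring. The triple bond between C5 and C1 is drawn double in the product.

The step drawn here, read from left to right, is a haloboration of an alkyne, boron and the halogen adding to one side over four centres.

The path between these two ends crosses a saddle point. How high is it, in which kind of energy, and counted from which zero? What follows is electronic energy at ωB97M-V/def2-TZVP on geometries from B3LYP-D3(BJ)/def2-SVP in the gas phase, with each barrier counted from the separated molecules, wherever nothing else is named. On that count the step has a 20.5 kcal/mol barrier above the separated molecules, in electronic energy at ωB97M-V/def2-TZVP//B3LYP-D3(BJ)/def2-SVP in the gas phase.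

What becomes of this number once the vibrations enter? Zero-point energy is the next term, and with it the step has a 21.3 kcal/mol barrier above the separated molecules, in electronic energy with zero-point energy at ωB97M-V/def2-TZVP//B3LYP-D3(BJ)/def2-SVP in the gas phase. Passing on to enthalpy, the step shows a 20.8 kcal/mol barrier above the separated molecules, in enthalpy at ωB97M-V/def2-TZVP//B3LYP-D3(BJ)/def2-SVP in the gas phase. Free energy is the next kind in line, and its harmonic form brings a 34.4 kcal/mol barrier above the separated molecules, in free energy (harmonic, 1 atm) at ωB97M-V/def2-TZVP//B3LYP-D3(BJ)/def2-SVP in the gas phase. The barrier, counted from the separated molecules, rises by 13.9 kcal/mol when free energy (harmonic, 1 atm) takes the place of electronic energy at B3LYP-D3(BJ)/def2-SVP in the gas phase.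

Does every vibration have to count as harmonic? The treatment of low modes after Grimme gives each vibration an entropy between that of a harmonic oscillator and that of a free rotor, closer to the rotor the softer the vibration, and leaves zero-point energy and enthalpy harmonic. Applied to this step, that treatment yields a 35.0 kcal/mol barrier above the separated molecules, in free energy (low modes after Grimme, 1 atm) at ωB97M-V/def2-TZVP//B3LYP-D3(BJ)/def2-SVP in the gas phase.

What does the standard state contribute? Changing it in the harmonic count leads to a 32.5 kcal/mol barrier above the separated molecules, in free energy (harmonic, 1 M) at ωB97M-V/def2-TZVP//B3LYP-D3(BJ)/def2-SVP in the gas phase. The same change, with the low modes handled after Grimme, leads to a 33.1 kcal/mol barrier above the separated molecules, in free energy (low modes after Grimme, 1 M) at ωB97M-V/def2-TZVP//B3LYP-D3(BJ)/def2-SVP in the gas phase.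

From where does the count start? Each of these barriers has started from the separated molecules. The two partners can also be taken as a complex at the reactant end of the path, and that minimum is a zero of its own. Counted from it, the step has a 25.3 kcal/mol barrier above the complex of the two partners, in electronic energy at ωB97M-V/def2-TZVP//B3LYP-D3(BJ)/def2-SVP in the gas phase. The same zero gives a 27.8 kcal/mol barrier above the complex of the two partners, in free energy (low modes after Grimme, 1 atm) at ωB97M-V/def2-TZVP//B3LYP-D3(BJ)/def2-SVP in the gas phase.

How far apart do the two zeros lie? Counted from the complex of the two partners the barrier in electronic energy at B3LYP-D3(BJ)/def2-SVP in the gas phase is 6.5 kcal/mol higher than counted from the separated molecules. Keep basis-set superposition in mind: with a double-zeta basis, partners that sit close use each other's basis functions, so the complex and the saddle point both come out a few kcal/mol too low relative to the separated molecules.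

Where does the step lead? The path closes on a -8.6 kcal/mol reaction energy between the minima at the two ends of the path, in electronic energy at B3LYP-D3(BJ)/def2-SVP in the gas phase. The calculation gives a -7.4 kcal/mol reaction energy between the minima at the two ends of the path, in electronic energy at ωB97M-V/def2-TZVP//B3LYP-D3(BJ)/def2-SVP in the gas phase.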